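The bonds to make and break are all in `O=C1C[C@@]2(C[C@@H:7]3[C:9](=O)[O:4][C@H:6]2[CH:3]=[CH:2]3)C(=O)O1>>O=[C:9]=[O:4].O=C1C[C@@]2(C[CH:7]=[CH:2][CH:3]=[CH:6]2)C(=O)O1`. Two bonds break, C7-C9 and C6-O4. Nothing forms between atoms that were apart, so the rest of the work is changes of order on bonds already there. C7-C2 rises to a double bond, and so does C3-C6. O4-C9 rises to a double bond as well. C2-C3 drops to a single bond.

Take the reactant, `O=C1C[C@@]2(C[C@H:7]3[CH:2]=[CH:3][C@@H:6]2[O:4][C:9]3=O)C(=O)O1`, and find the cage. C7 and C6 are the bridgeheads of a bicyclic lactone, and three bridges of two atoms each run between them. One bridge is C9 and O4, the lactone itself, with C9 as the carbonyl carbon. One is C2 and C3, the alkene. The third is a methylene and a spiro carbon, with the methylene on C7 and the spiro carbon on C6. Each pair of bridges makes a six-membered ring. The spiro carbon also belongs to a five-membered anhydride ring made of two carbonyl carbons, one ring oxygen, one methylene and the spiro carbon itself. None of the anhydride atoms carries a label, and that ring is drawn the same on both sides. Nothing carries a formal charge on either side.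

Now follow the atoms to the product side. With C7-C9 and C6-O4 broken, C9 leaves with O4 and its carbonyl oxygen as `O=C=O`, carbon dioxide. What stays is a six-membered ring of C7, C2, C3, C6, the spiro carbon and the methylene, drawn as `O=C1C[C@]2([CH:6]=[CH:3][CH:2]=[CH:7]C2)C(=O)O1`. Its double bonds are C7-C2 and C3-C6, linked through C2-C3, so it is a cyclohexadiene that still carries the anhydride at the spiro carbon. Read backwards, C7 and C6 are the two ends of that diene, and they are the carbons that held the carbon dioxide unit. For anyone planning to use this loss of carbon dioxide, the question is how high the barrier is.

No structure was relaxed in a solvent: each number there rests on single points at the gas-phase geometries and is set against the gas phase; energies are electronic, at B3LYP-D3(BJ)/def2-SVP, the barrier counted from the minimum at the reactant end of the path; 0.5 kcal/mol or less counts as about the same. The calculation gives the step a barrier of 32.5 kcal/mol in the gas phase. In the conductor-like model acetonitrile lowers the barrier by 1.4 kcal/mol and toluene lowers it by 0.7 kcal/mol. In SMD acetonitrile lowers the barrier by 1.2 kcal/mol and toluene lowers it by 0.6 kcal/mol. For each solvent the two continuum models, the conductor-like one and SMD, give barriers within 0.5 kcal/mol of each other. The charges are IAO charges. The labelled atoms are the bridgeheads C7 and C6, the alkene carbons C2 and C3, the lactone carbonyl carbon C9 and the lactone ring oxygen O4, and the bonds that change at them are C7-C9 and C6-O4, which break, and O4-C9, C7-C2, C3-C6 and C2-C3, which change order. At the transition state the labelled atoms bear about as much charge, signs aside, as at the reactant end of the path. Of every 100 steps computed alike whose labelled atoms bear about as much charge, signs aside, at the transition state, acetonitrile in the conductor-like model lowers the barrier in 51, leaves it about the same in 33 and raises it in 16: this step is one of the 51 with the lower barrier; in SMD acetonitrile lowers this step's barrier. With the geometries unchanged, a better level, ωB97M-V/def2-TZVP, gives this step a gas-phase barrier of 39.5 kcal/mol.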